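This molecule carries a cyclohexane ring and a benzene ring, and a chain holding a pair of amide links joins them. Here is the whole structure: `CC(C)[N:7](C)[C@@H:6]1[CH2:1][CH2:3][C@H:8]([NH:5]C(=O)CNC(=O)c2cccc(C(F)(F)F)c2)[CH2:4][CH2:2]1`

The benzene ring bears a trifluoromethyl group and, meta to it, the carbonyl of an amide. That amide's nitrogen leads through a methylene to a further amide carbonyl, whose nitrogen N5 sits on C8 of the cyclohexane ring. Across the ring, C6 carries N7, which bears a methyl group and an isopropyl group. You asked what this ring pays to change shape, and the answer begins with the atoms that move. The motion is a cyclohexane ring moving out of its chair. Those atoms are C6-C2-C4-C8-C3-C1, the ring itself, and everything attached to it rides along. Coordinates and energies come from the neural network potential OrbMol v2. In the chair, N7 on C6 is equatorial and N5 on C8 is axial. A chair stands at the start and a twist-boat at the end.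

A forecaster studied the drawing and reasoned that the amine on C6 and the amide nitrogen on C8 lay cis across the ring, with the bulky amine holding the chair firmly and forcing N5 axial. The forecaster took plain cyclohexane as the yardstick and judged that the axial N5 already strained the starting chair through gauche contacts with the axial hydrogens on the C1 and C2 side of the ring. Twisting, the forecaster thought, swung N5 toward a pseudo-equatorial direction and released part of that strain along the path, which pointed to a barrier and an end form both a little under the plain ring's values. The branched amine on C6 seemed able to stay roughly pseudo-equatorial in a twist form at little penalty, though the forecaster allowed for some crowding around N7 at the barrier, where torsions around C6 flattened. The long side chain looked to the forecaster like a spectator, far from the ring. In the gas phase its amide hydrogens might lean toward the basic N7 if the twist-boat brought the ends together, the forecaster added, but this earned little weight. The forecaster settled on a barrier slightly below the plain ring's and an end form somewhat above the start, by a margin under that ring's.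

Now the calculation speaks. Gas-phase electronic energy is meant, measured from the first minimum. The ring crosses a barrier of 10.6 kcal/mol. The path started from a single initial conformer. The guess for the barrier, 9.8 kcal/mol, turned out 0.8 kcal/mol too low.

Then comes the end of the path. Counted from the start, the final form is 5.6 kcal/mol higher. The guess for the end minus the start, 4.2 kcal/mol, came out 1.4 kcal/mol too low. The ring faces 5.0 kcal/mol for the reverse step. The potential approximates ωB97M-V/def2-TZVPD.

Look also at the ring's shape along the way. The total pucker of the ring reads 0.55 Å at the transition state, against 0.58 Å in the chair and 0.79 Å in the twist-boat. Whether this chair is the lower of the two was not computed. The step stops before the other chair, which was left out.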